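`C[N:8]1[C@H](C#N)[CH2:3]1`

Bonds to track: N8-H3 forms and C3-H3 breaks, as drawn in `C[N:8]1[C@H](C#N)[CH2:3]1>>C[NH+:8]1[C@H](C#N)[CH-:3]1`. What changes in this step is this: a hydrogen-nitrogen bond forms and a carbon-hydrogen bond breaks; the class of this step holds steps that start from one molecule, taken from two public data sets and computed anew, that share one pattern of such changes with it. Membership goes by the changing bonds and by which of them share an atom, not by what else the molecule bears; the largest member has 9 non-hydrogen atoms.

Start with the reactant, `C[N:8]1[CH2:3][C@H]1C#N`. It is a neutral aziridine: a three-membered ring of N8, C3 and a third atom, a ring carbon that is a defined stereocentre. That third ring atom bears the cyano group and one hydrogen, and its configuration is drawn explicitly. N8 is a neutral amine nitrogen with three bonds to carbon: the methyl group and the two ring carbons. It carries no hydrogen. C3 is the ring methylene, bonded to N8 and to the cyano-bearing carbon, and H3 is one of its two hydrogens. N8 and C3 are directly bonded, so H3 ends up on the neighbour of the atom it started on. The product, `C[NH+:8]1[CH-:3][C@H]1C#N`, has one new bond, N8-H3. N8 now bears the former H3 beside the methyl group and the two ring carbons, and it carries a formal plus charge. C3 now bears one hydrogen and a formal minus charge. The two charges sit on neighbouring ring atoms and cancel over the molecule.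

In this class one molecule passes through the saddle point; its barriers here are measured from the minimum at the reactant end of the path, at B3LYP-D3(BJ)/def2-SVP, gas phase, on that level's own geometries and harmonic frequencies. Vibrations keep half a quantum each even at absolute zero: the zero-point energy; its change on the way to the saddle point goes into the barrier. This step's barrier goes from 70.1 kcal/mol in electronic energy to 66.7 kcal/mol with zero-point energy: by -3.4 kcal/mol. Over 197 counted steps of the class: a median correction of -3.7 kcal/mol, -4.3 kcal/mol to -3.2 kcal/mol for four in five; this step's correction lies inside that range. Taking 3.7 kcal/mol off the electronic barrier of each of these steps gave the one with zero-point energy to within 0.6 kcal/mol in at least four cases in five: the margin to keep. The rule's answer for this step is 66.4 kcal/mol, the calculated barrier 66.7 kcal/mol; they part by 0.3 kcal/mol: inside the margin.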